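Let me begin with what the forecaster could see, and what it could not. It had the structures, the bonds that change, the level, the medium and the question asked. What it lacked was any number from the calculation. You and I will start where it started, with the drawing, and you can follow each step of the thinking from there.

Here is the step as drawn: `CC(=O)[N-:5][N+:4](C)=[CH2:2].COC(=O)OC[C:3]#[CH:7]>>COC(=O)OC[C:3]1=[CH:7][N:5](C(C)=O)[N:4](C)[CH2:2]1`.

The step drawn here, read from left to right, is a 1,3-dipolar cycloaddition of an azomethine imine to an alkyne.

Partner A is `[CH2:2]=[N+:4](C)[N-:5]C(C)=O`, which bears C2, N4 and N5, and partner B is `[CH:7]#[C:3]COC(=O)OC`, which bears C3 and C7.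

What can you read off the drawing? In partner A, C2 is a methylene end joined by a double bond to N4. N4 carries a methyl group and a formal positive charge. N5, next to it, carries the acetyl group and a formal negative charge. In partner B, C7 is the terminal alkyne carbon, and C3 bears the methylene that links the carbonate group. Two bonds form, C2-C3 and N5-C7. C2-N4 drops to a single bond, and C3 and C7 end up joined by a double bond. A five-membered ring closes.

So what would somebody make of this from the drawing alone? The forecaster reasoned that the alkyne was essentially unactivated, with only a saturated carbonate-bearing methylene on C3. It concluded that a partner without a conjugating group would push the barrier up. It thought the acetyl group would pull density from N5 and damp that end. The carbon terminus C2 was expected to be the more reactive end of the dipole. The forecaster inferred that C2-C3 would be a touch shorter than N5-C7 at the transition state. Neither forming bond was expected to be very short. The forecaster pictured a central transition state, roughly midway between the separated partners and the closed ring.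

Now open the calculation, and take the geometry before any energy. Begin with C2-C3. The optimised structure has C2-C3 measuring 2.39 Å at the transition state. The forecast of 2.20 Å for C2-C3 proved 0.19 Å too short.

The other forming bond is N5-C7. At the saddle point, the calculation has N5-C7 measuring 2.19 Å. The forecast of 2.32 Å for N5-C7 proved 0.13 Å too long, which counts as a hit. But the guess that C2-C3 would be the shorter forming bond at the transition state does not hold: N5-C7 is the shorter.

For scale, the product has C2-C3 measuring 1.51 Å at the product end of the path and N5-C7 measuring 1.39 Å.

Does the path pause anywhere on the way there? The path runs in one stage.

How far have the bonds come at the saddle point? Charges are IAO charges and bond orders are Wiberg bond orders in the IAO basis, at B3LYP-D3(BJ)/def2-SVP. The computed structure has C2-C3 with a bond order of 0.24 at the transition state and N5-C7 with a bond order of 0.29. Beside them stand C2-N4 with a bond order of 1.48 and C3-C7 with a bond order of 2.53. C2-C3 has made 24% of its change in bond order, and N5-C7 has made 25% of its change in bond order. At the transition state, N5-C7 and C2-C3 are about equally far along, with a synchronicity of 0.97 at the transition state. On average the two forming bonds stand at 25% of their change in bond order at the transition state. The blind forecast that the transition state would be central does not hold: the transition state is early.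

Which way has charge moved by then? Partner A has given up 0.09 e of charge at the transition state, and partner B has taken up 0.09 e of charge at the transition state.

Now the energies, and you need their terms of reference. Unless something else is named, barriers are counted from the complex of the two partners and given in free energy (harmonic, 1 atm), in the gas phase, at ωB97M-V/def2-TZVP//B3LYP-D3(BJ)/def2-SVP.

Look at the frontier orbitals next. Partner A has the HOMO of partner A at -6.0 eV at B3LYP-D3(BJ)/def2-SVP and the LUMO of partner A at -1.7 eV at B3LYP-D3(BJ)/def2-SVP. Partner B has the HOMO of partner B at -7.7 eV at B3LYP-D3(BJ)/def2-SVP and the LUMO of partner B at 0.3 eV at B3LYP-D3(BJ)/def2-SVP. Which pairing lies closest? The gap from the HOMO of partner B to the LUMO of partner A at B3LYP-D3(BJ)/def2-SVP, 5.9 eV, is smaller than the gap from the HOMO of partner A to the LUMO of partner B at B3LYP-D3(BJ)/def2-SVP, 6.3 eV.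

What does it cost to bring each partner into its shape at the saddle point? The electronic distortion energy of partner B at B3LYP-D3(BJ)/def2-SVP in the gas phase, 9.8 kcal/mol, is smaller than that of partner A, 11.3 kcal/mol. The 11.3 kcal/mol of electronic energy to distort partner A, the 9.8 kcal/mol of electronic energy to distort partner B and the electronic interaction energy of -17.6 kcal/mol between them add up to the barrier of 3.5 kcal/mol in electronic energy above the separated molecules at B3LYP-D3(BJ)/def2-SVP in the gas phase.

Where does the path end, once the ring has closed? The calculation arrives at a reaction energy of -52.9 kcal/mol in free energy (harmonic, 1 atm) between the minima at the two ends of the path at ωB97M-V/def2-TZVP//B3LYP-D3(BJ)/def2-SVP in the gas phase.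

That leaves the height of the climb. The computed value is a barrier of 17.6 kcal/mol in free energy (harmonic, 1 atm) above the complex of the two partners at ωB97M-V/def2-TZVP//B3LYP-D3(BJ)/def2-SVP in the gas phase. The blind forecast of 24.0 kcal/mol for the barrier in free energy (harmonic, 1 atm) above the complex of the two partners at ωB97M-V/def2-TZVP//B3LYP-D3(BJ)/def2-SVP in the gas phase proved 6.4 kcal/mol too high.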